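A: The forecaster could see the structures, the bonds that change, the level, the medium and what was asked. It could see no number of the calculation.

B: Then show me what it had in front of it.

A: The step as drawn is `FC(F)(F)/[C:1](=[CH:4]/[C:6](c1ccccc1Cl)=[O:8])[O:5][SiH3:9]>>FC(F)(F)[C:1](/[CH:4]=[C:6](/c1ccccc1Cl)[O:8][SiH3:9])=[O:5]`.

A: As drawn, from left to right, this step is a 1,5-shift of a silyl group between the two oxygens of a silyl enol ether of a 1,3-dicarbonyl compound.

B: Read the atoms for me.

A: In the reactant, Si9 is bonded to O5, and O5 is bonded to C1. C1 bears the trifluoromethyl group and is double-bonded to C4. C4 is joined to C6, which carries the ortho-chlorinated phenyl ring and the carbonyl oxygen O8.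

B: And on the product side?

A: O8-Si9 forms and O5-Si9 breaks. C1-O5 rises to a double bond, C6-C4 rises to a double bond, C4-C1 drops to a single bond and O8-C6 drops to a single bond. The trifluoromethyl group now stands beside the carbonyl at C1, and the aryl ring stands on the silylated enol carbon C6.

B: What did the forecaster make of silicon at the saddle point?

A: The forecaster pictured a five-coordinate silicon, with both oxygens apical in a roughly trigonal bipyramid. The forecaster reasoned that bond breaking and bond making would be strongly coupled there, and that the intrinsic barrier would be low.

B: And the substituents?

A: The forecaster argued that the trifluoromethyl group should destabilise the carbonyl it would stand beside in the product. It expected the step to be somewhat uphill for that reason.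

B: What transition state would that give?

A: The forecaster judged that the cyclic arrangement would keep the transition state central. The breaking O5-Si9 should be a little longer than the forming O8-Si9, with both at the distance of apical contacts on five-coordinate silicon.

B: And the height?

A: The forecaster concluded that a low intrinsic barrier plus that small uphill bias would give the barrier it named.

B: Now the calculation. What happens on the O5 side?

A: The path opens with an O5-Si9 distance of 1.72 Å at the reactant end of the path. Next comes an O5-Si9 distance of 1.91 Å at the transition state. The forecast of 2.04 Å for O5-Si9 came out 0.13 Å too long, which counts as a hit.

B: And on the O8 side?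

A: The optimised saddle point has an O8-Si9 distance of 1.91 Å. The forecast of 1.98 Å for O8-Si9 came out 0.07 Å too long, which counts as a hit. The path closes with an O8-Si9 distance of 1.72 Å at the product end of the path.

B: How far have the bonds come?

A: Charges are IAO charges and bond orders are Wiberg bond orders in the IAO basis, at B3LYP-D3(BJ)/def2-SVP. The two silicon contacts carry O8-Si9 with a bond order of 0.47 at the transition state and O5-Si9 with a bond order of 0.46. The carbon backbone has C6-C4 with a bond order of 1.30 and C4-C1 with a bond order of 1.41. The carbon-oxygen bonds have C1-O5 with a bond order of 1.39 and O8-C6 with a bond order of 1.39. O8-Si9 stands at 61% of its change in bond order, and O5-Si9 stands at 40% of its change in bond order. The two forming and breaking bonds have made 51% of their change in bond order on average, with a synchronicity of 0.79 at the transition state. The blind forecast that the transition state would be central holds: the transition state is central.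

B: And the charges?

A: O5 carries a charge of -0.52 e on O5 at the reactant end of the path, then a charge of -0.45 e on O5 at the transition state. O8 carries a charge of -0.43 e on O8 at the reactant end of the path, then a charge of -0.46 e on O8 at the transition state. Si9 carries a charge of 0.87 e on Si9 at the reactant end of the path, then a charge of 0.85 e on Si9 at the transition state.

B: Turn to the energies. What separates the two sides?

A: What follows is electronic energy at ωB97M-V/def2-TZVP on geometries from B3LYP-D3(BJ)/def2-SVP in the gas phase wherever nothing else is named, with each barrier counted from the reactant at its lowest located minimum. The calculation places a 1.7 kcal/mol reaction energy in electronic energy between the separate, relaxed molecules of the two sides at ωB97M-V/def2-TZVP//B3LYP-D3(BJ)/def2-SVP in the gas phase between them.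

B: Does a surrounding medium touch the barrier?

A: Going from the gas phase to the SMD (solvation model based on density) continuum model of acetonitrile at B3LYP-D3(BJ)/def2-SVP, in electronic energy, lowers the barrier, counted from the reactant at its lowest located minimum, by 1.1 kcal/mol. Going from the gas phase to the SMD (solvation model based on density) continuum model of toluene at B3LYP-D3(BJ)/def2-SVP, in electronic energy, moves the barrier, counted from the reactant at its lowest located minimum, by 0.4 kcal/mol, which counts as about the same.

B: How high is the climb itself?

A: With the saddle point and the minima on both sides kept as optimised at B3LYP-D3(BJ)/def2-SVP, the barrier in electronic energy above the reactant at its lowest located minimum in the gas phase comes to 6.7 kcal/mol at B3LYP-D3(BJ)/def2-SVP, 6.4 kcal/mol at B3LYP/6-31G(d), 7.5 kcal/mol at B3LYP-D3(BJ)/def2-TZVP, 7.7 kcal/mol at M06-2X/6-31G(d) and 7.7 kcal/mol at ωB97M-V/def2-TZVP. The blind forecast of 19.0 kcal/mol for the barrier in electronic energy above the reactant at its lowest located minimum at ωB97M-V/def2-TZVP//B3LYP-D3(BJ)/def2-SVP in the gas phase came out 11.3 kcal/mol too high.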